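Take the reaction as drawn, `COC/[CH:8]=[N+:7]1/CCC(=O)[N-:4]1.C[CH:1]=[O:9]>>COC[C@H:8]1[N:7]2CCC(=O)[N:4]2[C@@H:1](C)[O:9]1`, and read the groups off it before anything else. What do you see at C8? A hydrogen and a methoxymethyl group, with a double bond from C8 to N7. N7 carries the formal positive charge and N4 the formal negative one. These two nitrogens are bonded to each other inside a five-membered ring, and the ring's carbonyl group stands right next to N4. And the other molecule? C1 carries a hydrogen and a methyl group, and it is double-bonded to O9.

Which bonds must change? Two bonds form, C8-O9 and N4-C1. C8-N7 drops to a single bond, and O9-C1 drops to a single bond. As drawn, from left to right, this step is a 1,3-dipolar cycloaddition of an azomethine imine to a carbonyl group. At the saddle point, the shape is exo.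

The saddle point and the minima on both sides were optimised at B3LYP-D3(BJ)/def2-SVP, and every other level you meet here is a single point on those geometries. That leaves you with open questions. What does each level do to the barrier? What height does each level give? And what reaction energy? The setting, unless another is named: electronic energy, B3LYP-D3(BJ)/def2-SVP, the gas phase, with a barrier measured from the separated molecules.

Start with the shifts, and with the level that differs from the geometry's own in its basis set alone. With B3LYP-D3(BJ)/def2-SVP as the reference, B3LYP-D3(BJ)/def2-TZVP//B3LYP-D3(BJ)/def2-SVP gives a barrier, counted from the separated molecules, that is 5.9 kcal/mol higher, in electronic energy in the gas phase.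

The next level keeps the basis set of the geometry's own level and has another name before the slash. With B3LYP-D3(BJ)/def2-SVP as the reference, ωB97X-D/def2-SVP//B3LYP-D3(BJ)/def2-SVP moves the barrier, counted from the separated molecules, by no more than 0.2 kcal/mol, in electronic energy in the gas phase: the two values count as about the same.

Keep that name and change the basis set. With B3LYP-D3(BJ)/def2-SVP as the reference, ωB97X-D/6-311+G(d,p)//B3LYP-D3(BJ)/def2-SVP gives a barrier, counted from the separated molecules, that is 3.8 kcal/mol higher, in electronic energy in the gas phase.

Now take a level with a third name before the slash. With B3LYP-D3(BJ)/def2-SVP as the reference, ωB97M-V/def2-TZVP//B3LYP-D3(BJ)/def2-SVP gives a barrier, counted from the separated molecules, that is 2.4 kcal/mol higher, in electronic energy in the gas phase.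

One level remains, with a fourth name and a basis set of its own. With B3LYP-D3(BJ)/def2-SVP as the reference, M06-2X/6-31G(d)//B3LYP-D3(BJ)/def2-SVP moves the barrier, counted from the separated molecules, by no more than 0.9 kcal/mol, in electronic energy in the gas phase: the two values count as about the same.

What are the barriers themselves? Your reference is a barrier that comes to 2.1 kcal/mol in electronic energy above the separated molecules at B3LYP-D3(BJ)/def2-SVP in the gas phase. The level that differs in its basis set alone yields a barrier that comes to 8.0 kcal/mol in electronic energy above the separated molecules at B3LYP-D3(BJ)/def2-TZVP//B3LYP-D3(BJ)/def2-SVP in the gas phase. The pair sharing one name before the slash brings a barrier that comes to 2.3 kcal/mol in electronic energy above the separated molecules at ωB97X-D/def2-SVP//B3LYP-D3(BJ)/def2-SVP in the gas phase and a barrier that comes to 5.9 kcal/mol in electronic energy above the separated molecules at ωB97X-D/6-311+G(d,p)//B3LYP-D3(BJ)/def2-SVP in the gas phase. Next in line stands a barrier that comes to 4.5 kcal/mol in electronic energy above the separated molecules at ωB97M-V/def2-TZVP//B3LYP-D3(BJ)/def2-SVP in the gas phase. For the last level you have a barrier that comes to 1.2 kcal/mol in electronic energy above the separated molecules at M06-2X/6-31G(d)//B3LYP-D3(BJ)/def2-SVP in the gas phase, and alongside it a barrier that comes to 12.1 kcal/mol in electronic energy above the complex of the two partners at M06-2X/6-31G(d)//B3LYP-D3(BJ)/def2-SVP in the gas phase. The depth of the complex is no sharp number here: in a double-zeta basis close partners borrow each other's basis functions, and that lowers both the complex and the transition state by a few kcal/mol against the separated molecules.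

Now the reaction energies, in the same order of levels. Your reference here is a -28.2 kcal/mol reaction energy in electronic energy between the separate, relaxed molecules of the two sides at B3LYP-D3(BJ)/def2-SVP in the gas phase. The calculation then brings a -19.4 kcal/mol reaction energy in electronic energy between the separate, relaxed molecules of the two sides at B3LYP-D3(BJ)/def2-TZVP//B3LYP-D3(BJ)/def2-SVP in the gas phase. The pair sharing one name comes out with a -35.3 kcal/mol reaction energy in electronic energy between the separate, relaxed molecules of the two sides at ωB97X-D/def2-SVP//B3LYP-D3(BJ)/def2-SVP in the gas phase and a -28.3 kcal/mol reaction energy in electronic energy between the separate, relaxed molecules of the two sides at ωB97X-D/6-311+G(d,p)//B3LYP-D3(BJ)/def2-SVP in the gas phase. Next in line stands a -31.2 kcal/mol reaction energy in electronic energy between the separate, relaxed molecules of the two sides at ωB97M-V/def2-TZVP//B3LYP-D3(BJ)/def2-SVP in the gas phase. For the last level you have a -36.7 kcal/mol reaction energy in electronic energy between the separate, relaxed molecules of the two sides at M06-2X/6-31G(d)//B3LYP-D3(BJ)/def2-SVP in the gas phase.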